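Problem: for the step `[H]/[N:1]=[C:2](/C#N)[O:6][CH:5]=[O:3]>>[O+:3]#[C-:5].N#C[C:2]([NH2:1])=[O:6]`, how high is the barrier above the reactant, and what are the N1-H5, C5-H5 and O6-C5 distances at the transition state? The answer is wanted in the following convention. The energies at B97-D3/def2-mSVP are electronic energies in the gas phase, each side as the set optimised it, the molecules of a side together as one complex: the energies and the saddle point come from the data set of Grambow, Pattanaik and Green, which checked that the motion of the imaginary mode fits the bonds that change and reports no path followed down from the saddle point. Ours, at B3LYP-D3(BJ)/def2-SVP on the set's geometries, are the bond orders (Wiberg, IAO basis), the IAO charges and any energy named at that level.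

Solution. The reactant `[H]/[N:1]=[C:2](/C#N)[O:6][CH:5]=[O:3]` carries a formyl group on O6 and an imine nitrogen N1 on the neighbouring carbon C2. The products are `[C-:5]#[O+:3]` and `N#C[C:2]([NH2:1])=[O:6]`. Setting the drawn structures side by side gives the bonds: N1-H5 forms, C5-H5 breaks and O6-C5 breaks. The reacting atoms N1, C2, O6, C5 and H5 form a ring of five atoms at the transition state.

How high should the barrier be? The forecaster reasoned that a nitrogen lone pair reached through such a ring would be a good place for the hydrogen to go. It reasoned that O6 would leave readily, since it becomes the oxygen of an amide carbonyl group. The forecaster thought that the cyano group would help the leaving fragment, and that it would also make N1 less basic. Against this, the forecaster argued that the formyl hydrogen should not be acidic and that the ring would force a bent transfer. It also assumed that a pure functional would give barriers on the low side.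

Where should the hydrogen sit? The forecaster expected a reaction that releases energy and inferred that H5 would be closer to C5 than to N1.

For the height, the calculation finds a barrier above the reactant that comes to 41.8 kcal/mol. On this energy: the blind forecast of 40.0 kcal/mol for the barrier lies 1.8 kcal/mol under the calculated value and counts as a hit. The balance between the two sides is a -11.3 kcal/mol reaction energy. The way back has a reverse barrier above the products' complex that comes to 53.2 kcal/mol.

For the geometry, the optimised saddle point shows lengths of 1.47 Å for N1-H5 and 1.29 Å for C5-H5 and 2.02 Å for O6-C5 at the transition state. Its reference values are a C5-H5 distance of 1.10 Å in the reactant and an O6-C5 distance of 1.39 Å. The blind forecast of 1.50 Å for N1-H5 at the transition state is 0.03 Å longer than the calculated value and counts as a hit. As to the breaking bond of the hydrogen, the forecast of 1.25 Å for C5-H5 is 0.04 Å shorter than the calculated value and counts as a hit.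

How far has each bond come at the saddle point? In bond order, N1-H5 has made 34% of its change in bond order, and C5-H5 has made 37% of its change in bond order. For the carbon-oxygen bond, O6-C5 has made 67% of its change in bond order. The bond orders say the same of the two breaking bonds: the bond order of O6-C5 at the transition state, 0.33, is smaller than that of C5-H5, 0.58.

The answer: a barrier of 41.8 kcal/mol above the reactant at B97-D3/def2-mSVP; N1-H5 at 1.47 Å and C5-H5 at 1.29 Å and O6-C5 at 2.02 Å at the transition state.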